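Let us begin with what the forecaster had on the board: the structures, the bonds that change, the level, the medium and the question asked. It had no number of the calculation, so no energy, no distance and no bond order. We write the step out as drawn: `CO[C:2](=[CH2:3])[O:5][CH2:1][C:9](N1CCCC1)=[CH2:6]>>CO[C:2]([CH2:3][CH2:6][C:9](N1CCCC1)=[CH2:1])=[O:5]`. As drawn, from left to right, this step is a Claisen-type [3,3]-sigmatropic rearrangement of an allyl vinyl or allyl aryl ether, sulfide or amine.

Let us walk along the chain of atoms. C2 carries the methoxy group, a double bond to C3 and a single bond to O5. O5 is joined to C1, and C1 is joined to C9. C9 carries the pyrrolidine nitrogen and a double bond to C6. The two ends of the chain are C3 and C6, and those are the atoms that must meet. So C3-C6 forms and O5-C1 breaks. Across the arrow, C2-O5 rises to a double bond and C1-C9 rises to a double bond. C3-C2 drops to a single bond, and so does C9-C6. On the right we can read an ester group at C2, and the pyrrolidine nitrogen still sits on C9. The reacting atoms C3, C2, O5, C1, C9 and C6 form a ring of six at the transition state, and the shape in question is the boat: those six atoms lie roughly as in the boat form of cyclohexane, not as in its chair form.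

From these structures the forecaster reasoned that the methoxy group on C2 would stabilize enolate-like character developing around that carbon. It reasoned that this help would loosen O5-C1 and let its breaking run ahead of the forming of C3-C6. It reasoned that the same help would lower the barrier. The boat was thought to lie above the chair because of eclipsing across the ring. The forecaster concluded that the barrier would stay above what a chair path would show. For the geometry, the forecaster pictured a stretched O5-C1 and a long C3-C6 at the saddle point. The forecaster concluded that the transition state would be early.

Now we turn to the computed structures, taking the breaking bond to begin with. The reactant has an O5-C1 distance of 1.42 Å at the reactant end of the path. The saddle point has an O5-C1 distance of 1.90 Å at the transition state. The forecast of 1.98 Å for O5-C1 proved 0.08 Å too long, which counts as a hit.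

We move to the other side of the ring, where the new bond is made. The product has a C3-C6 distance of 1.54 Å at the product end of the path. The optimised saddle point has a C3-C6 distance of 2.57 Å at the transition state. The forecast of 2.35 Å for C3-C6 proved 0.22 Å too short.

With both distances on the board, we can ask how high this saddle point stands. We fix the convention for that: unless the sentence names something else, read every energy as electronic energy at ωB97M-V/def2-TZVP on geometries from B3LYP-D3(BJ)/def2-SVP in the gas phase and every barrier as measured from the reactant at its lowest located minimum. Level after level on the same structures (the saddle point and the minima on both sides, from B3LYP-D3(BJ)/def2-SVP), the barrier in electronic energy above the reactant at its lowest located minimum in the gas phase reads 25.4 kcal/mol at B3LYP-D3(BJ)/def2-SVP, 24.3 kcal/mol at B3LYP-D3(BJ)/def2-TZVP, 32.1 kcal/mol at M06-2X/6-311+G(d,p), 32.5 kcal/mol at M06-2X/6-31G(d) and 31.8 kcal/mol at ωB97M-V/def2-TZVP. The blind forecast of 27.0 kcal/mol for the barrier in electronic energy above the reactant at its lowest located minimum at ωB97M-V/def2-TZVP//B3LYP-D3(BJ)/def2-SVP in the gas phase proved 4.8 kcal/mol too low. For the step as a whole, the calculation gives a -35.5 kcal/mol reaction energy at ωB97M-V/def2-TZVP//B3LYP-D3(BJ)/def2-SVP in the gas phase, in electronic energy, between the reactant and the product, each at its lowest located minimum.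

Now we look inside the saddle point at the bonding, and the bond orders are of Wiberg's kind, in the IAO basis and the charges are IAO charges, at B3LYP-D3(BJ)/def2-SVP. For the two bonds that are made and broken, we find a C3-C6 bond order of 0.23 at the transition state and an O5-C1 bond order of 0.46. Around the ring stand a C2-O5 bond order of 1.33 and a C1-C9 bond order of 1.27. Next to those we have a C3-C2 bond order of 1.50 and a C9-C6 bond order of 1.50. The two carbons that meet carry charges as well, with a charge of -0.45 e on C3 at the reactant end of the path and a charge of -0.37 e on C3 at the transition state. For the partner carbon we write a charge of -0.42 e on C6 at the reactant end of the path and a charge of -0.29 e on C6 at the transition state.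

How far have the two main bonds come? C3-C6 stands at 23% of its change in bond order, and O5-C1 stands at 51% of its change in bond order. The two forming and breaking bonds have made 37% of their change in bond order on average, with a synchronicity of 0.62 at the transition state. The path has a single stage. On the place of the saddle point along that path, the blind forecast that the transition state would be early holds: the saddle point is early.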